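Which bonds have to be made and broken when these two molecules react, `CC/[CH:4]=[N+:7](/C)[CH2-:6].C/[CH:5]=[CH:9]/C>>CC[C@H:4]1[N:7](C)[CH2:6][C@H:9](C)[C@H:5]1C`?

As drawn, from left to right, this step is a 1,3-dipolar cycloaddition of an azomethine ylide to an alkene. Two bonds have to be made: C4-C5 forms, and C6-C9 forms. None has to break outright: C4-N7 drops to a single bond, and C5-C9 drops to a single bond. The azomethine ylide `[CH2-:6]/[N+:7](C)=[CH:4]\CC` brings three of the reacting atoms. C4 carries an ethyl group and one hydrogen, and it is double-bonded to N7. N7 carries a methyl group and a formal positive charge. C6 is a methylene end with a formal negative charge, attached to N7. The alkene `C/[CH:5]=[CH:9]/C` brings the other two atoms: C5 and C9 share a double bond, each carries one methyl group and one hydrogen, and the two methyl groups are drawn trans. The product `CC[C@@H:4]1[C@H:5](C)[C@@H:9](C)[CH2:6][N:7]1C` holds a new five-membered ring of C4, C5, C9, C6 and N7, in which C4 bears the ethyl group, C5 and C9 bear one methyl group each, and N7 is a neutral nitrogen bearing its methyl group.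

One level throughout, B3LYP-D3(BJ)/def2-SVP, gas phase, geometries and harmonic frequencies included; in this class two molecules meet at the saddle point; each barrier is taken from the separated molecules. At absolute zero the vibrations still hold energy, the zero-point energy; its change up to the saddle point corrects the electronic barrier. On this step a correction of +2.5 kcal/mol links the electronic barrier, 2.7 kcal/mol, to the barrier with zero-point energy, 5.2 kcal/mol. 170 of this class's steps give a median correction of +1.5 kcal/mol; their middle four fifths span +1.1 kcal/mol to +1.9 kcal/mol; the step told here lies over that range. To estimate a further step of this class, add 1.5 kcal/mol to its electronic barrier and expect to be within 0.4 kcal/mol, as for at least four in five counted steps. This step's own sum, 4.2 kcal/mol, misses the computed 5.2 kcal/mol by 1.0 kcal/mol: outside the margin.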